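`c1ccc([N+:1](=[CH2:8])[O-:5])cc1.CO[CH:9]=[CH2:2]>>CO[C@H:9]1[O:5][N:1](c2ccccc2)[CH2:8][CH2:2]1`

`c1ccc([N+:1](=[CH2:8])[O-:5])cc1.O=C[CH:9]=[CH2:2]>>O=C[C@@H:9]1[O:5][N:1](c2ccccc2)[CH2:8][CH2:2]1`

The two reactions drawn here belong to one class: read from left to right, each is a 1,3-dipolar cycloaddition of a nitrone to an alkene.

The single change between the two structures lies on C9: the methoxy member carries a methoxy group there, bound through its oxygen, and the formyl member carries a formyl group, bound through its carbon. The nitrone in both reactions is the same molecule: N1 bears a phenyl ring and the formal positive charge, O5 bears the formal negative charge, and C8 is a methylene carbon double-bonded to N1. The alkene is methyl vinyl ether in the methoxy member and acrolein in the formyl member; in each, C2 is the terminal methylene carbon, double-bonded to C9. Two bonds form: C8-C2 joins the methylene end of the nitrone to the methylene end of the alkene, and O5-C9 joins the nitrone oxygen to the substituted alkene carbon. No bond between two atoms breaks. C8-N1 drops to a single bond, and so does C2-C9. The changed group stands directly on an atom that forms a new bond. Each product is a ring of five atoms, O5, N1, C8, C2 and C9, with the phenyl ring on N1 and the methoxy or formyl group on C9.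

Every barrier below is an electronic energy in the gas phase; each structure is the one optimised at B3LYP-D3(BJ)/def2-SVP, whatever the level of its energy; the zero of both barriers is the separated molecules; which barrier is the lower is said only for gaps over 1.0 kcal/mol.

The methoxy member's barrier stands at 9.3 kcal/mol and the formyl member's at 6.1 kcal/mol at M06-2X/def2-TZVP, a gap of 3.2 kcal/mol with the formyl member as the lower.

At ωB97M-V/def2-TZVP one finds a barrier of 8.7 kcal/mol for the methoxy member and of 5.8 kcal/mol for the formyl member; the formyl member's is the lower by 2.9 kcal/mol.

With the change of level the methoxy member's barrier moves by -0.6 kcal/mol and the formyl member's by -0.3 kcal/mol; the gap, the formyl member's barrier less the methoxy member's, goes from -3.2 kcal/mol to -2.9 kcal/mol: a move of 0.3 kcal/mol.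

With 268 pairs of 330 reactions of this class counted, barriers move by 0.7 kcal/mol in the median, gaps by 0.2 kcal/mol, each taken without its sign; in eight of ten pairs the gap moves by 0.5 kcal/mol at most; 170 of the pairs have a gap that is called at M06-2X/def2-TZVP: at ωB97M-V/def2-TZVP the order is kept in 159 of these, turned round in none and too close to call in 11; this pair is one of those counted.

As for a further pair of this class, the gap at ωB97M-V/def2-TZVP is usually found within 0.5 kcal/mol of the gap at M06-2X/def2-TZVP; the barriers themselves move at least twice as far: 0.7 kcal/mol in the median against 0.2 kcal/mol; the 0.5 kcal/mol comes from the spread of the gaps' moves and holds nothing of the error of either level.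

This pair's own move of the gap, 0.3 kcal/mol, lies within the 0.5 kcal/mol of eight in ten; and the order stands: the lower barrier is the formyl member's at M06-2X/def2-TZVP and at ωB97M-V/def2-TZVP.

How often such an estimate holds was counted on some computed cases of the class; for further cases it may hold less often.

Each member's transition state is the endo one; the exo paths are not compared here.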